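`[H]/N=[C:6](O)\[N+:7](N)=[C-:3]\C`

Two bonds carry the whole event: C6-C3 forms and C6-N7 breaks. Everything else in the drawing keeps its neighbours. The starting structure is `[H]/N=[C:6](O)\[N+:7](N)=[C-:3]\C`, and what it turns into is `[H]/N=[C:6](O)\[C:3](C)=[N:7]\N`.

What can be read off the drawing alone? C6 is the carbon that bears the hydroxyl group and the imine nitrogen. In the reactant it hangs on N7, which carries a formal positive charge, an amino group and a double bond to C3. C3 carries a formal negative charge and a methyl group. In the product C6 sits on C3, the formal charges are gone, and N7 keeps its amino group and its double bond to C3. So the group built on C6 moves from one atom to that atom's direct neighbour, and the three reacting atoms C6, N7 and C3 make a ring of three at the transition state.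

The drawing leaves several things open. How high is the climb? Where along the bond changes does the top lie? Which of the two bonds has come further there? Is there any resting place on the way?

A sceptic needs conventions in place ahead of any number. For the energies, the level is B3LYP-D3(BJ)/def2-SVP in the gas phase and the energies are given in electronic energy, unless something else is named; a barrier is counted from the minimum at the reactant end of the path. For the bonds, by bond order is meant the Wiberg bond order in the IAO basis, by charge the IAO charge.

Start at the reactant end of the bond-changing stretch and ask where C6 stands relative to its old and its new partner. The calculation gives a clear position: 1% into the stretch of the path in which the bonds change, the electronic energy at B3LYP-D3(BJ)/def2-SVP in the gas phase stands at 14.4 kcal/mol above the minimum at the reactant end of the path; C6-C3 is 2.20 Å long (bond order 0.07), C6-N7 is 1.45 Å long (0.91).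

The next thing to know is the location of the top. According to the calculation, the transition state lies at 38% of the stretch of the path in which the bonds change. What do the three ring atoms look like at that place? There, 38% into the stretch of the path in which the bonds change, the electronic energy at B3LYP-D3(BJ)/def2-SVP in the gas phase stands at 30.0 kcal/mol above the minimum at the reactant end of the path; C6-C3 is 1.76 Å long (bond order 0.49), C6-N7 is 1.52 Å long (0.74). On the comparison of the two bonds the calculation finds that at the transition state, C6-C3 is further along than C6-N7. As for the character of the saddle point, judged by how far the bond changes have come, the transition state is early.

Beyond the top, the thing to watch is the pair of distances from C6 to its two partners. Is there a place where C6 is held by both alike? The calculation finds that 49% into the stretch of the path in which the bonds change, the electronic energy at B3LYP-D3(BJ)/def2-SVP in the gas phase stands at 26.1 kcal/mol above the minimum at the reactant end of the path; C6-C3 is 1.62 Å long (bond order 0.73), C6-N7 is 1.62 Å long (0.54).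

Each bond also has its own midpoint on the path. For the new bond, C6-C3 is half changed at 39% of the stretch of the path in which the bonds change. For the old bond, C6-N7 is half changed at 52% of that stretch.

Does C6 pause anywhere between its two partners? The calculation finds that the path runs in one stage.

That leaves the height of the climb itself, and the question of how much it depends on the method used for the energy. On the geometries' own method the calculation gives a 30.0 kcal/mol barrier in electronic energy above the minimum at the reactant end of the path at B3LYP-D3(BJ)/def2-SVP in the gas phase. Re-evaluated on the same geometries, the calculation gives a 30.3 kcal/mol barrier in electronic energy above the minimum at the reactant end of the path at ωB97M-V/def2-TZVP//B3LYP-D3(BJ)/def2-SVP in the gas phase.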